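`CC(C)[C:3]#[N+:1][O-:9].C[C:7](C1CC1)=[S:4]`

Exam question: what does exchanging the cyclopropyl group on C7 for a methoxymethyl group do to the step `CC(C)[C:3]#[N+:1][O-:9].C[C:7](C1CC1)=[S:4]>>CC(C)[C:3]1=[N:1][O:9][C@@:7](C)(C2CC2)[S:4]1`, whose methoxymethyl partner is `COCC(C)=S`?

The ring in which the bonds change has five atoms: C3, N1, O9, C7 and S4. The two partners meet at both ends of a three-atom and a two-atom unit. C3 of `CC(C)[C:3]#[N+:1][O-:9]` meets S4, and C3-S4 forms. O9 meets C7, and O9-C7 forms. S4-C7 drops to a single bond, N1-C3 drops from a triple to a double bond, and the ring stands closed in the product `CC(C)[C:3]1=[N:1][O:9][C@@:7](C)(C2CC2)[S:4]1`.

In both members C3 carries an isopropyl group and C7 a methyl group. The exchanged group sits directly on C7, an atom that gains a bond in this step. The cyclopropyl group joins C7 through a carbon of its ring of three carbons. The methoxymethyl group joins C7 through its methylene carbon, and its oxygen is the second atom out from C7.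

That leaves three questions. What happens to the barrier? What happens at O9-C7, the new bond on the atom that carries the group, and at C3-S4, across the ring? Where does the step end?

Unless the sentence names something else, read every energy as electronic energy at ωB97M-V/def2-TZVP on geometries from B3LYP-D3(BJ)/def2-SVP in the gas phase and every barrier as measured from the separated molecules. In the calculation, from the cyclopropyl member to the methoxymethyl member the barrier in electronic energy above the separated molecules at ωB97M-V/def2-TZVP//B3LYP-D3(BJ)/def2-SVP in the gas phase goes down by 1.5 kcal/mol, from 3.6 kcal/mol to 2.1 kcal/mol.

Now the two transition states, bond by bond. The charges are IAO charges and the bond orders are of Wiberg's kind, in the IAO basis, at B3LYP-D3(BJ)/def2-SVP. The optimised saddle points show lengths of 2.45 Å for C3-S4 and 2.30 Å for O9-C7 at the transition state of the cyclopropyl member, and lengths of 2.49 Å for C3-S4 and 2.28 Å for O9-C7 at the transition state of the methoxymethyl member. Starting from the bond on C7, the two members are about the same in the O9-C7 distance, the charge on C3, the charge on O9 and the charge on S4, all at the transition state.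

The next bond to ask about is C3-S4, on the far side of the ring from the exchanged group. Here C3-S4 at the transition state of the methoxymethyl member, 2.49 Å, is longer than that bond at the transition state of the cyclopropyl member, 2.45 Å.

What charge sits on C7, the atom that carries the group? At this atom, the charge on C7 at the transition state of the methoxymethyl member, -0.02 e, is more negative than that at the transition state of the cyclopropyl member, 0.01 e.

How evenly do the two new bonds form in each member? At the transition state of the cyclopropyl member, C3-S4 and O9-C7 are about equally far along, and at the transition state of the methoxymethyl member, C3-S4 and O9-C7 are about equally far along. As for the place of the saddle point on the path, the transition state is early in both members.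

Where does the step end? At the far side of the path, the reaction energy in electronic energy between the separate, relaxed molecules of the two sides at ωB97M-V/def2-TZVP//B3LYP-D3(BJ)/def2-SVP in the gas phase for the methoxymethyl member, -49.2 kcal/mol, is lower than that for the cyclopropyl member, -45.1 kcal/mol.

Finally, the barrier in electronic energy above the separated molecules at B3LYP-D3(BJ)/def2-SVP in the gas phase for the methoxymethyl member, -2.2 kcal/mol, is lower than that for the cyclopropyl member, -0.4 kcal/mol.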